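`C[c:8]1o[c:4](C)[cH:1][cH:3]1.N#Cc1cccc([CH:9]=[O:7])c1`

We have two bonds to make on this board, C8-C9 and C4-O7, and we read them off the reaction as drawn: `C[c:8]1o[c:4](C)[cH:1][cH:3]1.N#Cc1cccc([CH:9]=[O:7])c1>>C[C@:8]12O[C@:4](C)([CH:1]=[CH:3]1)[O:7][C@@H:9]2c1cccc(C#N)c1`. No bond in the drawing is lost outright. C9-O7 drops to a single bond, C8-C3 and C1-C4 each drop to a single bond, and C3-C1 rises to a double bond. C8 and C4 each carry a methyl group and are joined through the oxygen of the five-membered ring, while C9 carries the benzene ring with its cyano group.

The step drawn here, read from left to right, is a hetero-Diels-Alder reaction of a diene with a heterodienophile.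

The saddle point and the minima on both sides are optimised at B3LYP-D3(BJ)/def2-SVP, and every other level is a single point on those geometries. At the saddle point the reacting atoms form a ring of six atoms, C8, C3, C1, C4, O7 and C9, and the shape is endo. So we have three questions for the board. How high is the saddle point at the geometry's own level? What do the other levels give for it? And where does the product side lie?

For the energies, what follows is electronic energy at B3LYP-D3(BJ)/def2-SVP in the gas phase, with each barrier counted from the separated molecules, wherever nothing else is named. We start with the geometry's own entry, a barrier of 18.4 kcal/mol at B3LYP-D3(BJ)/def2-SVP in the gas phase, in electronic energy, above the separated molecules. Our list of single points opens with a barrier of 27.1 kcal/mol at B3LYP/6-31G(d)//B3LYP-D3(BJ)/def2-SVP in the gas phase, in electronic energy, above the separated molecules. The next name on the board comes with two basis sets, and we write down a barrier of 14.2 kcal/mol at PBE0-D3(BJ)/def2-SVP//B3LYP-D3(BJ)/def2-SVP in the gas phase, in electronic energy, above the separated molecules. Beside it goes a barrier of 16.8 kcal/mol at PBE0-D3(BJ)/def2-TZVP//B3LYP-D3(BJ)/def2-SVP in the gas phase, in electronic energy, above the separated molecules. The next line carries a barrier of 18.6 kcal/mol at M06-2X/6-311+G(d,p)//B3LYP-D3(BJ)/def2-SVP in the gas phase, in electronic energy, above the separated molecules. The list closes with a barrier of 20.0 kcal/mol at ωB97X-D/6-311+G(d,p)//B3LYP-D3(BJ)/def2-SVP in the gas phase, in electronic energy, above the separated molecules.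

Now the product side, in the same order. The calculation arrives at a 4.8 kcal/mol reaction energy at B3LYP-D3(BJ)/def2-SVP in the gas phase, in electronic energy, between the separate, relaxed molecules of the two sides. Our single points begin with a 13.2 kcal/mol reaction energy at B3LYP/6-31G(d)//B3LYP-D3(BJ)/def2-SVP in the gas phase, in electronic energy, between the separate, relaxed molecules of the two sides. The pair with two basis sets has a -2.9 kcal/mol reaction energy at PBE0-D3(BJ)/def2-SVP//B3LYP-D3(BJ)/def2-SVP in the gas phase, in electronic energy, between the separate, relaxed molecules of the two sides. Its partner has a -0.1 kcal/mol reaction energy at PBE0-D3(BJ)/def2-TZVP//B3LYP-D3(BJ)/def2-SVP in the gas phase, in electronic energy, between the separate, relaxed molecules of the two sides. Then we write a -0.3 kcal/mol reaction energy at M06-2X/6-311+G(d,p)//B3LYP-D3(BJ)/def2-SVP in the gas phase, in electronic energy, between the separate, relaxed molecules of the two sides. The final line holds a 1.6 kcal/mol reaction energy at ωB97X-D/6-311+G(d,p)//B3LYP-D3(BJ)/def2-SVP in the gas phase, in electronic energy, between the separate, relaxed molecules of the two sides.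

How far does each barrier lie from the geometry's own entry? We go down the board once more. Taking the opening line, in electronic energy in the gas phase, the change from B3LYP-D3(BJ)/def2-SVP to B3LYP/6-31G(d)//B3LYP-D3(BJ)/def2-SVP raises the barrier, counted from the separated molecules, by 8.7 kcal/mol. For the pair with two basis sets, in electronic energy in the gas phase, the change from B3LYP-D3(BJ)/def2-SVP to PBE0-D3(BJ)/def2-SVP//B3LYP-D3(BJ)/def2-SVP lowers the barrier, counted from the separated molecules, by 4.2 kcal/mol. Its partner gives a line of its own: in electronic energy in the gas phase, the change from B3LYP-D3(BJ)/def2-SVP to PBE0-D3(BJ)/def2-TZVP//B3LYP-D3(BJ)/def2-SVP lowers the barrier, counted from the separated molecules, by 1.6 kcal/mol. On the next line, in electronic energy in the gas phase, the change from B3LYP-D3(BJ)/def2-SVP to M06-2X/6-311+G(d,p)//B3LYP-D3(BJ)/def2-SVP moves the barrier, counted from the separated molecules, by 0.2 kcal/mol: the two values count as about the same. And on the final line of the board, in electronic energy in the gas phase, the change from B3LYP-D3(BJ)/def2-SVP to ωB97X-D/6-311+G(d,p)//B3LYP-D3(BJ)/def2-SVP raises the barrier, counted from the separated molecules, by 1.6 kcal/mol.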